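In `O[CH-:5][NH+:9]=[CH2:1].C[CH2:8]C>>C[CH:8](C)[CH:5](O)[NH:9][CH3:1]`, a hydroxyl group sits on C5 and two methyl groups sit on C8. A carbon-carbon bond forms, a carbon-hydrogen bond forms, a carbon-hydrogen bond breaks and a carbon-nitrogen double bond becomes a single bond: this pattern the step shares with the other members of its class, steps that start from two molecules, all from a public data set, all recomputed at one level. For the class it counts which bonds change and which of them share an atom, nothing else in the molecules; no member has more than 10 non-hydrogen atoms.

In the first molecule, C5 also carries one hydrogen, and the drawing gives it a formal negative charge. Its neighbour N9 has one hydrogen and a formal positive charge, so this molecule is neutral overall. N9 is double-bonded to C1, a methylene end with two hydrogens and no other group. The second molecule is propane: C8 is its middle carbon and holds two hydrogens, and H8 is the one that takes part in the step. The C8-H8 bond breaks and the C1-H8 bond forms. The new C5-C8 bond joins the two molecules into one. The C1-N9 bond drops to a single bond. At the saddle point the reacting atoms C5, N9, C1, H8 and C8 form a ring of five atoms. The product has no formal charges: C1 is a methyl group on N9, which is an amine nitrogen with one hydrogen, and C5 bears the hydroxyl group, one hydrogen, N9 and C8.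

The two barriers are taken from the separated molecules; one level serves throughout, B3LYP-D3(BJ)/def2-SVP in the gas phase, for geometries and harmonic frequencies too; in this class two molecules meet at the saddle point. Vibrations keep half a quantum each even at absolute zero: the zero-point energy; its change on the way to the saddle point goes into the barrier. A correction of -1.5 kcal/mol leads from this step's barrier of 26.7 kcal/mol in electronic energy to 25.2 kcal/mol with zero-point energy. Among 64 steps of this class the correction runs from -1.6 kcal/mol to -0.2 kcal/mol in four cases of five, with -0.9 kcal/mol as its median; the step told here lies inside that range. With only the electronic barrier of a further step in hand: take off 0.9 kcal/mol, keep 0.7 kcal/mol as margin; at least four of five counted steps lay inside. 26.7 kcal/mol less 0.9 kcal/mol leaves 25.8 kcal/mol; computed: 25.2 kcal/mol; the gap, 0.6 kcal/mol, lies inside the margin.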